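In `C[C:7]1=[CH:1][CH:2]=[C:5](C(=O)C(F)(F)F)[CH2:3][S:9](=O)(=O)[CH2:6]1>>C[C:7](/[CH:1]=[CH:2]\[C:5](C(=O)C(F)(F)F)=[CH2:3])=[CH2:6].O=[S:9]=O`, the sulfur atom S9 bears two oxygens and stands between two methylene carbons, C3 and C6. C3 is bonded to C5, which carries the trifluoroacetyl group through its carbonyl carbon, with the three fluorines on the carbon beyond it. C6 is bonded to C7, which carries the methyl group. As drawn, from left to right, this step is a cheletropic loss of sulfur dioxide from a 2,7-dihydrothiepine 1,1-dioxide to a hexa-1,3,5-triene whose middle double bond is cis along the chain. The seven-membered ring of `C[C:7]1=[CH:1][CH:2]=[C:5](C(=O)C(F)(F)F)[CH2:3][S:9](=O)(=O)[CH2:6]1` runs from S9 through C3, C5, C2, C1, C7 and C6 back to S9. Its two carbon-carbon double bonds are C5-C2 and C1-C7, and a single bond C2-C1 joins them, so the ring holds a conjugated diene whose inner carbons, C1 and C2, bear one hydrogen each, while its outer carbons, C5 and C7, bear no hydrogen. Two bonds break, C3-S9 and C6-S9, and S9 departs with its oxygens as sulfur dioxide, `O=S=O`. C3-C5 rises to a double bond, and C7-C6 rises to a double bond. C2-C1 rises to a double bond, C5-C2 drops to a single bond, and C1-C7 drops to a single bond. In the open chain `[CH2:6]=[C:7](C)/[CH:1]=[CH:2]\[C:5](=[CH2:3])C(=O)C(F)(F)F`, C3 and C6 are terminal methylene carbons that bear no sulfur, C3 double-bonded to the carbon with the trifluoroacetyl group and C6 to the carbon with the methyl group. The geometries come from B3LYP-D3(BJ)/def2-SVP; the barriers, electronic energies in the gas phase, count from the reactant at its lowest located minimum. At M06-2X/def2-TZVP this step's barrier is 36.2 kcal/mol, at ωB97M-V/def2-TZVP 38.3 kcal/mol: a move by +2.1 kcal/mol. Its class, 109 steps computed alike, has a median of +2.7 kcal/mol for that change, with eight of ten from +2.5 kcal/mol to +3.0 kcal/mol: this step lies under the lower end of that span. Take the barrier at M06-2X/def2-TZVP of a next step computed alike and add the median of its class; the barrier at ωB97M-V/def2-TZVP should lie within 0.3 kcal/mol of that: eight of ten or more of the counted steps lay inside. With nothing added this step's barriers at M06-2X/def2-TZVP and at ωB97M-V/def2-TZVP lie 2.1 kcal/mol apart; with the median added the sum reads 38.9 kcal/mol and misses by 0.6 kcal/mol: outside the allowance. This step is itself among the 109 steps counted.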